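The reactant end of this path holds two separate molecules, and a discussion of the case can begin with what their drawn structures alone establish. One is the alkyne `CO[C:6]#[CH:7]`: C6 carries a methoxy group, C7 carries a hydrogen, and C6-C7 is drawn as a triple bond. The other is the sulfenic acid `C[S:9][OH:5]`: S9 carries a methyl group and O5, and O5 carries H5. The reaction as drawn is `CO[C:6]#[CH:7].C[S:9][OH:5]>>CO/[CH:6]=[CH:7]/[S@:9](C)=[O:5]`. As drawn, from left to right, this step is a syn addition of a sulfenic acid to an alkyne over five centres, giving the vinyl sulfoxide.

Reading the two sides against each other identifies the bonds at stake. H5 leaves O5 and ends on C6, and S9 ends on C7. So C6-H5 forms, C7-S9 forms and O5-H5 breaks: two bonds form and one breaks. On the product side, C6 carries the former H5 and the methoxy group, C7 carries its own hydrogen and S9, and S9 keeps its methyl group and O5. C6-C7 is drawn there as a double bond, and so is S9-O5, which starts as a single bond.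

What the drawing leaves open is the course of these changes: where the highest point of the path falls, how high it stands, how far each bond has come there, and whether the bonds change together or one after the other. The level here is B3LYP-D3(BJ)/def2-SVP in the gas phase and the kind of energy electronic energy, save where another is named; a barrier is measured from the complex of the two partners. The charges are IAO charges and the bond orders are of Wiberg's kind, in the IAO basis.

Three pairs of atoms carry the account: H5 with C6, S9 with C7, and O5 with H5. 2% into the stretch of the path in which the bonds change, the electronic energy at B3LYP-D3(BJ)/def2-SVP in the gas phase stands at 9.5 kcal/mol above the complex of the two partners; C6-H5 is 1.95 Å long (bond order 0.06), C7-S9 is 2.79 Å long (0.08), O5-H5 is 0.99 Å long (0.80).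

Where, then, does the highest point of the path fall? The transition state lies at 42% of the stretch of the path in which the bonds change. The climb to that saddle point comes to a barrier of 16.8 kcal/mol at B3LYP-D3(BJ)/def2-SVP in the gas phase, in electronic energy, above the complex of the two partners. Beside it stands a barrier of 20.7 kcal/mol at ωB97M-V/def2-TZVP//B3LYP-D3(BJ)/def2-SVP in the gas phase, in electronic energy, above the complex of the two partners.

How far have the bonds come at that point? Early or late is judged here by the bond orders: on average the three forming and breaking bonds have come 33% of their way at the transition state (early under 40%, late over 60%), which makes it early; the place on the way, in per cent of the stretch, is a second measure.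

Do C6-H5 and O5-H5, the two bonds to H5, change together or one after the other? Along the path C6-H5 and O5-H5 change together. What of this pair at the transition state itself? C6-H5 and O5-H5 are about equally far along at the transition state. And at what point of the stretch does each bond reach the midpoint of its change? C6-H5 has made half of its change by 47% of the stretch of the path in which the bonds change; C7-S9 has made half of its change by 45% of that stretch; O5-H5 has made half of its change by 47% of that stretch.

Turn now to C7-S9 and O5-H5 once more, with C6-H5 beside them. 98% into the stretch of the path in which the bonds change, the electronic energy at B3LYP-D3(BJ)/def2-SVP in the gas phase stands at 18.4 kcal/mol below the complex of the two partners; C6-H5 is 1.10 Å long (bond order 0.86), C7-S9 is 1.89 Å long (0.83), O5-H5 is 1.88 Å long (0.06). From the point at 98% of that stretch the energy has 9.8 kcal/mol yet to fall to the minimum at the product end of the path. The whole step carries a -28.2 kcal/mol reaction energy at B3LYP-D3(BJ)/def2-SVP in the gas phase, in electronic energy, between the minima at the two ends of the path. The def2-SVP basis is too small for the bonds of oxidised sulfur. This step's reaction energy is better taken from ωB97M-V/def2-TZVP, which on the same geometries gives -36.0 kcal/mol.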